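What is the barrier for this ring to lose its sulfur dioxide, and what should I allow for on a next step of the same class?

Let us begin with what sits at the reacting atoms, and for that we need the drawing: `CCC(=O)[C@:2]1(C)[CH:7]=[CH:8][CH2:6][S:5]1(=O)=O>>CCC(=O)/[C:2](C)=[CH:7]/[CH:8]=[CH2:6].O=[S:5]=O`. As drawn, from left to right, this step is a cheletropic loss of sulfur dioxide from a 3-sulfolene to a diene.

The reactant is a five-membered ring made of S5, C2, C7, C8 and C6. S5 is the ring sulfur: it carries two doubly bonded oxygens, and its two ring bonds run to C2 and C6. C2 has four different partners: S5, C7, a methyl group and a propanoyl group, whose ketone carbon is bonded directly to C2 and whose far end is an ethyl group. As drawn, C2 is a stereocentre and bears no hydrogen. C6, on the other side of the sulfur, is a methylene group bonded to S5 and C8. C7 and C8 each bear one hydrogen and are joined by the one carbon-carbon double bond of the ring.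

Now to the changes between these atoms. Two bonds break, C2-S5 and C6-S5, and S5 leaves with its two oxygens as sulfur dioxide. In the same step, C2-C7 rises to a double bond, C8-C6 rises to a double bond, and C7-C8 drops to a single bond. The organic product is an open-chain diene, in which C2 now bears its methyl and propanoyl groups on a double bond and C6 is a terminal methylene group.

Barriers from the reactant at its lowest located minimum, in electronic energy, in the gas phase, on geometries optimised at B3LYP-D3(BJ)/def2-SVP. From B3LYP/def2-SVP to B3LYP-D3(BJ)/def2-SVP this step's barrier goes from 18.2 kcal/mol to 19.3 kcal/mol: by +1.1 kcal/mol. Eight of ten of the 477 steps of its class computed alike show a move between -1.0 kcal/mol and +1.1 kcal/mol, with a median of 0.0 kcal/mol: this step lies at the upper edge of that span. The class's median move, 0.0 kcal/mol, is small: what counts on a next step of this class computed alike is the allowance: the barrier at B3LYP/def2-SVP with the median added came within 1.1 kcal/mol of the barrier at B3LYP-D3(BJ)/def2-SVP in eight of ten or more of these steps. For this step the sum is 18.2 kcal/mol and the barrier at B3LYP-D3(BJ)/def2-SVP 19.3 kcal/mol: 1.1 kcal/mol apart, within the allowance. With the geometries unchanged, a better level, ωB97M-V/def2-TZVP, gives this step a barrier of 33.7 kcal/mol.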